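`c1cc(C2CCC2)[n:9][c:8]([N:7]=[N+:4]=[N-:6])c1`

At the reactant end of the path lies a pyridine ring with two substituents, one on each carbon next to the ring nitrogen N9. One of these carbons bears a cyclobutyl group. The other, C8, bears an azide chain, which runs from N7 through N4 to the terminal N6. The step as drawn is `c1cc(C2CCC2)[n:9][c:8]([N:7]=[N+:4]=[N-:6])c1>>c1cc(C2CCC2)[n:9]2[n:6][n:4][n:7][c:8]2c1`. The step drawn here, read from left to right, is an azide-tetrazole ring closure.

Reading the two sides of the arrow against each other, the terminal atom N6 of the chain ends up bonded to the ring nitrogen N9. The atoms N9, N6, N4, N7 and C8 then make up a new five-membered ring, which shares N9 and C8 with the six-membered ring of the starting azide. The cyclobutyl group stands on the same carbon on both sides of the arrow, and its four-membered ring is drawn unchanged. One bond forms, N9-N6, and no bond breaks. Bond orders are Wiberg bond orders in the IAO basis. By that measure C8-N7 and N4-N6 also belong to the change.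

Several things remain open. How high is the barrier of this step? Where does the transition state lie on the stretch of the path in which the bonds change? How long is N9-N6 at that point, and what bond order has it reached? In how many stages do the bonds change? And how does the energy of the product stand against that of the azide?

From here on energies enter, and unless something else is named, an energy here is an electronic energy at B3LYP-D3(BJ)/def2-SVP in the gas phase, and a barrier is counted from the minimum at the reactant end of the path. The pair of atoms to watch along the path is N9 and N6, the ring nitrogen and the end of the chain. The crest of the path comes next. In the calculation, at 47% of the stretch of the path in which the bonds change the electronic energy at B3LYP-D3(BJ)/def2-SVP in the gas phase is 19.7 kcal/mol above the minimum at the reactant end of the path, with N9-N6 at 2.00 Å (bond order 0.44).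

Where on the stretch does the transition state lie? The transition state lies at 47% of the stretch of the path in which the bonds change. Judged by how far the bond changes have come, the transition state is early. And how high is it? The climb to it comes out as a 19.7 kcal/mol barrier in electronic energy above the minimum at the reactant end of the path at B3LYP-D3(BJ)/def2-SVP in the gas phase. Beside that value stands a 19.3 kcal/mol barrier in electronic energy above the minimum at the reactant end of the path at ωB97M-V/def2-TZVP//B3LYP-D3(BJ)/def2-SVP in the gas phase.

And the stages? Along the path the bonds change in one stage. The new bond has its own marker on that stretch: N9-N6 reaches half of its change at 60% of the stretch of the path in which the bonds change.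

On the other side of the saddle point, the atoms to look at are the same two, with the five-membered ring of the drawing in view. Next, at 99% of the stretch of the path in which the bonds change the electronic energy at B3LYP-D3(BJ)/def2-SVP in the gas phase is 4.3 kcal/mol above the minimum at the reactant end of the path, with N9-N6 at 1.43 Å (bond order 1.10). At 99% of that stretch the path is not yet at its end: the energy there lies 3.8 kcal/mol above the minimum at the product end of the path. The calculation gives a reaction energy of 0.5 kcal/mol in electronic energy between the minima at the two ends of the path at B3LYP-D3(BJ)/def2-SVP in the gas phase. With the geometries unchanged, a better level, ωB97M-V/def2-TZVP, gives this step a reaction energy of -4.7 kcal/mol. In electronic energy the step is therefore downhill, not uphill.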